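The question: for the step `CC(=O)N(C)c1cc[c:4]([O:9][C:6](C)=[S:7])cc1>>CC(=O)N(C)c1cc[c:4]([S:7][C:6](C)=[O:9])cc1`, what is the barrier, and which numbers can stand for that one saddle point?

C4-S7 forms and C4-O9 breaks. As drawn, from left to right, this step is a 1,3 shift of an aryl group from oxygen to sulfur in O-aryl thiono compounds.

Read the drawing atom by atom. In the reactant, the ring carbon C4 carries O9, O9 is joined to C6, and C6 carries a methyl group and the doubly bonded S7. In the product, C4 carries S7, S7 is joined to C6, and C6 carries the same methyl group and the doubly bonded O9. One bond to the ring carbon is made and one is lost, so C4 changes its partner from oxygen to sulfur. At the other end of the migrating unit, O9-C6 rises to a double bond and C6-S7 drops to a single bond. Opposite C4 on the ring stands a nitrogen bearing a methyl group and an acetyl group, and the ring and this nitrogen group are drawn alike on both sides.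

The open questions are these. How high does the saddle point stand above the reactant? Does that height depend on the kind of energy counted? Does it depend on the level of theory, with the structures held as they are? Does a continuum medium move it? And where does the step end?

Every number needs a convention, and it comes now: unless the sentence names something else, read every energy as electronic energy at ωB97M-V/def2-TZVP on geometries from B3LYP-D3(BJ)/def2-SVP in the gas phase and every barrier as measured from the reactant at its lowest located minimum. The saddle point stands at a barrier of 43.6 kcal/mol above the reactant at its lowest located minimum, in electronic energy at ωB97M-V/def2-TZVP//B3LYP-D3(BJ)/def2-SVP in the gas phase.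

The kind of energy comes next, taken one term at a time, starting from that bare electronic value. Zero-point energy enters with a barrier of 41.9 kcal/mol above the reactant at its lowest located minimum, in electronic energy with zero-point energy at ωB97M-V/def2-TZVP//B3LYP-D3(BJ)/def2-SVP in the gas phase. Enthalpy brings a barrier of 41.8 kcal/mol above the reactant at its lowest located minimum, in enthalpy at ωB97M-V/def2-TZVP//B3LYP-D3(BJ)/def2-SVP in the gas phase. The free energy of activation is the difference in Gibbs free energy between the saddle point and the reactant. The harmonic vibrations give a barrier of 43.2 kcal/mol above the reactant at its lowest located minimum, in free energy (harmonic, 1 atm) at ωB97M-V/def2-TZVP//B3LYP-D3(BJ)/def2-SVP in the gas phase. The low modes, handled next, give a barrier of 42.5 kcal/mol above the reactant at its lowest located minimum, in free energy (low modes after Grimme, 1 atm) at ωB97M-V/def2-TZVP//B3LYP-D3(BJ)/def2-SVP in the gas phase. The standard state is the last term in this series. Taken to the other standard state, the harmonic value is a barrier of 43.2 kcal/mol above the reactant at its lowest located minimum, in free energy (harmonic, 1 M) at ωB97M-V/def2-TZVP//B3LYP-D3(BJ)/def2-SVP in the gas phase. The low-mode value is a barrier of 42.5 kcal/mol above the reactant at its lowest located minimum, in free energy (low modes after Grimme, 1 M) at ωB97M-V/def2-TZVP//B3LYP-D3(BJ)/def2-SVP in the gas phase.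

Now the level of theory, with every structure left in place. Keeping the structures of the saddle point and of the minima on both sides as B3LYP-D3(BJ)/def2-SVP gave them, the barrier in electronic energy above the reactant at its lowest located minimum in the gas phase is 41.6 kcal/mol at B3LYP-D3(BJ)/def2-SVP, 46.2 kcal/mol at M06-2X/def2-TZVP, 42.4 kcal/mol at PBE0-D3(BJ)/def2-SVP, 45.7 kcal/mol at ωB97X-D/def2-SVP and 43.6 kcal/mol at ωB97M-V/def2-TZVP.

Each of these values can be set against the level that produced the geometries. Going from B3LYP-D3(BJ)/def2-SVP to M06-2X/def2-TZVP//B3LYP-D3(BJ)/def2-SVP, in electronic energy in the gas phase, raises the barrier, counted from the reactant at its lowest located minimum, by 4.6 kcal/mol. Going from B3LYP-D3(BJ)/def2-SVP to ωB97X-D/def2-SVP//B3LYP-D3(BJ)/def2-SVP, in electronic energy in the gas phase, raises the barrier, counted from the reactant at its lowest located minimum, by 4.1 kcal/mol. Going from B3LYP-D3(BJ)/def2-SVP to PBE0-D3(BJ)/def2-SVP//B3LYP-D3(BJ)/def2-SVP, in electronic energy in the gas phase, moves the barrier, counted from the reactant at its lowest located minimum, by 0.8 kcal/mol: the two values count as about the same.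

Last comes the medium, with two solvents and two continuum models for each. The barrier, counted from the reactant at its lowest located minimum, moves by 0.1 kcal/mol on the way from the gas phase into a conductor-like polarizable continuum model of acetonitrile, at B3LYP-D3(BJ)/def2-SVP, in electronic energy: the two values count as about the same. The barrier, counted from the reactant at its lowest located minimum, moves by 0.1 kcal/mol on the way from the gas phase into the SMD (solvation model based on density) continuum model of acetonitrile, at B3LYP-D3(BJ)/def2-SVP, in electronic energy: the two values count as about the same. The barrier, counted from the reactant at its lowest located minimum, moves by 0.0 kcal/mol on the way from the gas phase into a conductor-like polarizable continuum model of toluene, at B3LYP-D3(BJ)/def2-SVP, in electronic energy: the two values count as about the same. The barrier, counted from the reactant at its lowest located minimum, moves by 0.1 kcal/mol on the way from the gas phase into the SMD (solvation model based on density) continuum model of toluene, at B3LYP-D3(BJ)/def2-SVP, in electronic energy: the two values count as about the same.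

Where does the step end? The step has a -11.9 kcal/mol reaction energy between the minima at the two ends of the path, in electronic energy at ωB97M-V/def2-TZVP//B3LYP-D3(BJ)/def2-SVP in the gas phase. The path has a -10.9 kcal/mol reaction energy between the minima at the two ends of the path, in electronic energy at B3LYP-D3(BJ)/def2-SVP in the gas phase.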